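Two bonds have to be made in `C=CC[N+:3](=[CH2:8])[O-:9].C[C:5]#[C:2]C=O>>C=CC[N:3]1[CH2:8][C:2](C=O)=[C:5](C)[O:9]1`: C8-C2 and O9-C5. The step drawn here, read from left to right, is a 1,3-dipolar cycloaddition of a nitrone to an alkyne.

What does each molecule bring? The nitrone, `C=CC[N+:3](=[CH2:8])[O-:9]`, has three neighbours on its nitrogen N3, which carries a formal positive charge: the methylene carbon C8, joined to it by a double bond; the oxygen O9, joined to it by a single bond and carrying a formal negative charge; and the allyl group, attached through its methylene carbon. The alkyne, `C[C:5]#[C:2]C=O`, has C5 and C2 joined by a triple bond.

What sits on the reacting atoms? C8 carries two hydrogens, and N3 is its one other neighbour. C5 carries a methyl group. C2 carries a formyl group, so the carbon-oxygen double bond of the aldehyde stands right next to the triple bond. The allyl group stands on N3, with one methylene carbon between N3 and the group's carbon-carbon double bond. That double bond appears unchanged in the product.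

Which atom goes to which? The methylene end of the nitrone, C8, becomes bonded to C2, the alkyne carbon with the formyl group. The oxygen O9 becomes bonded to C5, the alkyne carbon with the methyl group.

What has to give way? C8-N3 drops to a single bond. C2-C5 drops from a triple to a double bond. N3-O9 is drawn as a single bond on both sides. As drawn, no bond between two atoms is lost altogether, and the formal charges on N3 and O9 are gone from the product.

What stands at the end? The product, `C=CC[N:3]1[CH2:8][C:2](C=O)=[C:5](C)[O:9]1`, is a closed ring of five atoms, running N3, C8, C2, C5, O9 and back to N3. The ring holds the double bond C2-C5, with the formyl group on C2 and the methyl group on C5. C8 is now a ring methylene between N3 and C2, and N3 still bears the allyl group.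

Where does the path pass between these ends? It was followed from the saddle point down to both sides, to the complex of the two partners and to the product. At the saddle point the reacting atoms form a ring of five atoms.

At B3LYP-D3(BJ)/def2-SVP in the gas phase: electronic energies, counted from the complex of the two partners; a bond's progress is the share made of its change in Wiberg bond order between the path's two ends. 12.3 kcal/mol is the barrier, -49.3 kcal/mol the reaction energy. At the saddle point C8-C2 measures 2.30 Å (bond order 0.28) and O9-C5 measures 1.94 Å (bond order 0.40). There the two forming bonds have come 31% of their way on the mean; in its class, 223 steps computed alike, the median is 31% and eight of ten lie between 28% and 33%: this step lies inside that span. Cut in two at their median reaction energy, -43.3 kcal/mol, these steps part so: the more downhill half has its saddle points at a median of 29%, the other half at 32%: in this class the bonds have come less far at the saddle points of the more downhill steps; this step is of the more downhill half. Three classes, computed alike and ordered by their median reaction energies, each with that median and, behind it, the median of how far the bonds have come at its saddle points: this step's own class, 223 steps: -43.3 kcal/mol, 31%; 614 steps of the kind a hetero-Diels-Alder reaction of a diene with a heterodienophile: -15.4 kcal/mol, 43%; 509 steps of the kind a Cope rearrangement: -2.0 kcal/mol, 49%.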